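What could the forecaster see, and what not? It saw the drawn structures, the list of bonds that change, and the questions asked. It saw no energy, no length and no bond order. The whole step reads `Br[c:2]1o[cH:3][cH:6][cH:4]1.CNC(=O)[CH:7]=[CH2:5]>>CNC(=O)[C@@H:7]1[C@@H:3]2O[C@@:2](Br)([CH:4]=[CH:6]2)[CH2:5]1`. Partner A is `Br[c:2]1[cH:4][cH:6][cH:3]o1`, which bears C2, C3, C4 and C6, and partner B is `[CH2:5]=[CH:7]C(=O)NC`, which bears C5 and C7. From the drawing alone, C2-C5 forms and C3-C7 forms. C2 bears the bromine, C3 bears a hydrogen, C5 is the methylene end of the alkene, and C7 is the carbon next to the amide carbonyl. The reacting atoms make a ring of six at the saddle point, in the exo arrangement, with the amide carbonyl s-cis to the reacting C5-C7 double bond.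

The forecaster reasoned that the furan ring gives up its cyclic stabilisation on the way up, so the climb should be costly. It reasoned that the amide carbonyl pulls electron density out of the alkene, which should ease the climb only in part. On the lengths, the forecaster thought that the terminal alkene carbon carries the largest share of the empty orbital, so bonding to it should be more advanced. The forecaster argued that the bromine at the other end of that contact pushes back, so the difference between the two forming bonds was expected to be small. On the look of the saddle point, the forecaster judged that a reluctant ring and a moderately activated alkene should place it in the central region.

What has to be known before anything else? The geometry at the top of the path. For the contact at the brominated carbon, the optimised structure has C2-C5 at 2.02 Å at the transition state. The forecast of 2.20 Å for C2-C5 was 0.18 Å too long. And the other contact? There the same structure shows C3-C7 at 2.26 Å. As to that second distance, the forecast of 2.31 Å for C3-C7 was 0.05 Å too long, which counts as a hit.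

A distance alone does not say how much bonding is in place. That needs bond orders, and a convention for them: bond orders are Wiberg bond orders in the IAO basis and charges are IAO charges, at B3LYP-D3(BJ)/def2-SVP. The analysis assigns C2-C5 with a bond order of 0.49 at the transition state and C3-C7 with a bond order of 0.35. Set against the whole change of each bond, on average the two forming bonds stand at 44% of their change in bond order. Where on the path does the saddle point then lie? The blind forecast that the transition state would be central holds: this is a central transition state.

Does charge pass between the two molecules at that point? In the calculation, partner A has given up 0.10 e of charge at the transition state.

How high is the climb? An energy means nothing until its convention is fixed: unless something else is named, an energy here is an electronic energy at ωB97X-D/def2-TZVP on geometries from B3LYP-D3(BJ)/def2-SVP in the gas phase, and a barrier is counted from the separated molecules. What lies at the far side comes before the height: the products correspond to a -13.5 kcal/mol reaction energy in electronic energy between the separate, relaxed molecules of the two sides at ωB97X-D/def2-TZVP//B3LYP-D3(BJ)/def2-SVP in the gas phase. The saddle point itself corresponds to a barrier of 22.5 kcal/mol in electronic energy above the separated molecules at ωB97X-D/def2-TZVP//B3LYP-D3(BJ)/def2-SVP in the gas phase. On the height, the blind forecast of 21.0 kcal/mol for the barrier in electronic energy above the separated molecules at ωB97X-D/def2-TZVP//B3LYP-D3(BJ)/def2-SVP in the gas phase was 1.5 kcal/mol too low, which counts as a hit.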